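`[O:7]([c:8]1[c:4](-[n:5]2[c:6](-[c:1]3ccccc3)cs/[c:9]2=[N:2]\C(=N\[H])c2ncccc2)[cH:3]ccc1)C`

How high is the barrier when the aryl ring on N5 turns past its neighbours? Have a look at the drawing.

`[O:7]([c:8]1[c:4](-[n:5]2[c:6](-[c:1]3ccccc3)cs/[c:9]2=[N:2]\C(=N\[H])c2ncccc2)[cH:3]ccc1)C`

The moving part is the bond N5-C4, which joins a five-membered ring holding sulfur to a benzene ring carrying a methoxy group. The motion is a biaryl-type turn through the plane. The start and the end of the turn share this one drawing. Both energies and geometries come from OrbMol v2, which is a neural network potential. Of the four atoms beside the axis, C8 bears a methoxy group, C3 bears a hydrogen, C6 bears an aryl ring and C9 bears a nitrogen substituent. In the flat form C6 lines up with C3, and C9 with C8.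

The forecaster reasoned that the aryl ring began almost upright against the five-membered ring, because crowding on both sides outweighed any conjugation through N5, whose lone pair was already committed to the ring and the imine. The forecaster allowed a small tilt, since the phenyl on C6 could stack loosely against the aryl face and the two sides were unequal. In the flat form, H3 was judged to have an easy passage by that phenyl, which could twist away. The harder contact was taken to be O7 against C9 and N2, softened by the likelihood that the substituent on N2 pointed towards sulfur and left only a lone pair facing the methoxy, though that pair still carried an electrostatic cost. The methoxy methyl was expected to turn away, and the wide outer angles of the five-membered ring, splaying of N5-C4 and out-of-plane bending were counted on for further relief. With only one large ortho group, the forecaster settled on a moderate barrier, well under that of a doubly ortho-substituted ring.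

Now for the calculated path. Energies are gas-phase electronic energy, measured from the first minimum. The calculation returns a barrier of 28.5 kcal/mol. One starting conformer underlies the barrier. The guess of 17.0 kcal/mol for the barrier was 11.5 kcal/mol too low. The end lies at 0.4 kcal/mol against the start, which counts as level.

Turning to the geometry, the twist about N5-C4 passes from about 65° through 15° at the transition state to about 75°. The forecast of 75° for the twist at the start was about 10° too wide. The dihedral angle C6-N5-C4-C8 measures -169° in the transition structure. Where C6 passes C3, C1···H3 closes to 2.21 Å at the transition state. At the transition state, where C9 meets C8, N2···O7 is down to 2.53 Å. At the transition state the angle N5-C4-C3 comes to 118°; it is 120° in the form it leaves and 120° in the form it reaches. The potential approximates ωB97M-V/def2-TZVPD. N5-C4 is 1.43 Å in the form it leaves, 1.45 Å in the transition structure and 1.43 Å in the form it reaches. A second flat form, C6 beside C8, was left out.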